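`CC(C)[S@:9](=[O:1])[S:4][CH2:6]c1cc(F)cc(F)c1`

Five atoms make up the ring in which the bonds change: H6, O1, S9, S4 and C6. I start from the step as drawn: `CC(C)[S@:9](=[O:1])[S:4][CH2:6]c1cc(F)cc(F)c1>>CC(C)[S:9][OH:1].Fc1cc(F)cc([CH:6]=[S:4])c1`. As drawn, from left to right, this step is a syn elimination of a thiosulfinate over five centres, giving a thiocarbonyl compound and a sulfenic acid. I walk round the ring. C6 carries H6 and the difluorophenyl ring, and it is bonded to S4. S4 is bonded to S9. S9 carries the isopropyl group and O1. Now I track the changes. H6-C6 breaks. H6-O1 forms. S4-S9 breaks. C6-S4 rises to a double bond. S9-O1 drops to a single bond. Two molecules come out, `CC(C)SO` and `Fc1cc(F)cc(C=S)c1`.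

That finishes the drawn part. What is open? How high is the saddle point? From which zero do I count it? What happens to the number when I change the level on fixed geometries? What does a continuum medium do to it? And where does the step end?

I need an energy now, so I fix the terms. The setting, unless another is named: electronic energy, ωB97M-V/def2-TZVP//B3LYP-D3(BJ)/def2-SVP, the gas phase, with a barrier measured from the reactant at its lowest located minimum. The step faces a barrier that comes to 25.6 kcal/mol above the reactant at its lowest located minimum, in electronic energy at ωB97M-V/def2-TZVP//B3LYP-D3(BJ)/def2-SVP in the gas phase.

One saddle point can carry several numbers. The zero is mine to move. I now take the minimum at the reactant end of the path, a starting point of its own. From there the step faces a barrier that comes to 23.9 kcal/mol above the minimum at the reactant end of the path, in electronic energy at ωB97M-V/def2-TZVP//B3LYP-D3(BJ)/def2-SVP in the gas phase.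

I go back to the first zero. The geometries stay fixed and the level changes. The barrier in electronic energy above the reactant at its lowest located minimum in the gas phase, always with the saddle point and the minima on both sides as optimised at B3LYP-D3(BJ)/def2-SVP, comes to 15.1 kcal/mol at B3LYP-D3(BJ)/def2-SVP, 19.3 kcal/mol at M06-2X/6-311+G(d,p), 20.1 kcal/mol at M06-2X/6-31G(d), 18.6 kcal/mol at ωB97X-D/def2-SVP and 25.6 kcal/mol at ωB97M-V/def2-TZVP. I take the shifts against the geometry's own level one at a time. For the first comparison, going from B3LYP-D3(BJ)/def2-SVP to M06-2X/6-31G(d)//B3LYP-D3(BJ)/def2-SVP, in electronic energy in the gas phase, raises the barrier, counted from the reactant at its lowest located minimum, by 5.0 kcal/mol. For the second, going from B3LYP-D3(BJ)/def2-SVP to M06-2X/6-311+G(d,p)//B3LYP-D3(BJ)/def2-SVP, in electronic energy in the gas phase, raises the barrier, counted from the reactant at its lowest located minimum, by 4.2 kcal/mol. For the third, going from B3LYP-D3(BJ)/def2-SVP to ωB97X-D/def2-SVP//B3LYP-D3(BJ)/def2-SVP, in electronic energy in the gas phase, raises the barrier, counted from the reactant at its lowest located minimum, by 3.5 kcal/mol.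

Solvent comes last, with four continuum settings in turn. In the first, going from the gas phase to a conductor-like polarizable continuum model of acetonitrile at B3LYP-D3(BJ)/def2-SVP, in electronic energy, moves the barrier, counted from the reactant at its lowest located minimum, by 0.3 kcal/mol: the two values count as about the same. In the second, going from the gas phase to the SMD (solvation model based on density) continuum model of acetonitrile at B3LYP-D3(BJ)/def2-SVP, in electronic energy, moves the barrier, counted from the reactant at its lowest located minimum, by 0.3 kcal/mol: the two values count as about the same. In the third, going from the gas phase to a conductor-like polarizable continuum model of toluene at B3LYP-D3(BJ)/def2-SVP, in electronic energy, moves the barrier, counted from the reactant at its lowest located minimum, by 0.2 kcal/mol: the two values count as about the same. In the fourth, going from the gas phase to the SMD (solvation model based on density) continuum model of toluene at B3LYP-D3(BJ)/def2-SVP, in electronic energy, moves the barrier, counted from the reactant at its lowest located minimum, by 0.4 kcal/mol: the two values count as about the same.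

Now the end of the path. The step carries a 5.8 kcal/mol reaction energy between the minima at the two ends of the path, in electronic energy at B3LYP-D3(BJ)/def2-SVP in the gas phase. It also carries a 16.0 kcal/mol reaction energy between the minima at the two ends of the path, in electronic energy at ωB97M-V/def2-TZVP//B3LYP-D3(BJ)/def2-SVP in the gas phase.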